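The diene `c1ccc(O/[CH:8]=[CH:2]/[CH:7]=[CH2:4])cc1` carries a phenoxy group on C8, one end of the four-carbon chain C8, C2, C7, C4, and its other end, C4, is a methylene end. The aldehyde `FC[CH:1]=[O:9]` has its carbonyl carbon C1 double-bonded to O9, and C1 bears the fluoromethyl group. Written out, the reaction is `c1ccc(O/[CH:8]=[CH:2]/[CH:7]=[CH2:4])cc1.FC[CH:1]=[O:9]>>FC[C@H:1]1[CH2:4][CH:7]=[CH:2][C@@H:8](Oc2ccccc2)[O:9]1`.

As drawn, from left to right, this step is a hetero-Diels-Alder reaction of a diene with a heterodienophile.

C4-C1 forms and C8-O9 forms, and these two new bonds close a ring of six atoms. C1-O9, C4-C7 and C2-C8 each drop to a single bond, and C7-C2 rises to a double bond.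

The forecaster reasoned that the diene would have to give up conjugation on the way to the saddle point. The carbonyl carbon should also have to pyramidalize in part. It expected a barrier above that of an ordinary activated all-carbon cycloaddition. The forecaster reasoned that two sigma bonds would replace one carbon-carbon pi bond and one carbon-oxygen pi bond. Loss of the diene conjugation and of the conjugation to the phenoxy group should count against that trade. Some of that cost should come back in the ring. The forecaster expected a net release of energy.

To put numbers on the step, energies are given in electronic energy at ωB97M-V/def2-TZVP//B3LYP-D3(BJ)/def2-SVP in the gas phase and a barrier is counted from the separated molecules, unless something else is named. The calculation gives the step a 13.9 kcal/mol barrier in electronic energy above the separated molecules at ωB97M-V/def2-TZVP//B3LYP-D3(BJ)/def2-SVP in the gas phase. The blind forecast of 25.0 kcal/mol for the barrier in electronic energy above the separated molecules at ωB97M-V/def2-TZVP//B3LYP-D3(BJ)/def2-SVP in the gas phase proved 11.1 kcal/mol too high.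

The choice of functional and basis set comes next. Level after level on the same structures (the saddle point and the minima on both sides, from B3LYP-D3(BJ)/def2-SVP), the barrier in electronic energy above the separated molecules in the gas phase reads 7.5 kcal/mol at B3LYP-D3(BJ)/def2-SVP, 10.0 kcal/mol at M06-2X/6-31G(d), 9.6 kcal/mol at PBE0-D3(BJ)/def2-TZVP, 15.0 kcal/mol at ωB97X-D/def2-TZVP and 13.9 kcal/mol at ωB97M-V/def2-TZVP. Each of these can be set against the level of the geometry itself. In electronic energy in the gas phase, the change from B3LYP-D3(BJ)/def2-SVP to M06-2X/6-31G(d)//B3LYP-D3(BJ)/def2-SVP raises the barrier, counted from the separated molecules, by 2.5 kcal/mol. Next, in electronic energy in the gas phase, the change from B3LYP-D3(BJ)/def2-SVP to PBE0-D3(BJ)/def2-TZVP//B3LYP-D3(BJ)/def2-SVP raises the barrier, counted from the separated molecules, by 2.1 kcal/mol. The third comparison concerns a range-separated functional: in electronic energy in the gas phase, the change from B3LYP-D3(BJ)/def2-SVP to ωB97X-D/def2-TZVP//B3LYP-D3(BJ)/def2-SVP raises the barrier, counted from the separated molecules, by 7.5 kcal/mol.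

At B3LYP-D3(BJ)/def2-SVP, in electronic energy, a conductor-like polarizable continuum model of acetonitrile in place of the gas phase raises the barrier, counted from the separated molecules, by 2.2 kcal/mol, and at B3LYP-D3(BJ)/def2-SVP, in electronic energy, the SMD (solvation model based on density) continuum model of acetonitrile in place of the gas phase raises the barrier, counted from the separated molecules, by 2.0 kcal/mol. At B3LYP-D3(BJ)/def2-SVP, in electronic energy, a conductor-like polarizable continuum model of toluene in place of the gas phase raises the barrier, counted from the separated molecules, by 1.3 kcal/mol, and at B3LYP-D3(BJ)/def2-SVP, in electronic energy, the SMD (solvation model based on density) continuum model of toluene in place of the gas phase raises the barrier, counted from the separated molecules, by 1.1 kcal/mol.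

The step leads to the six-membered ring of `FC[C@H]1CC=C[C@@H](Oc2ccccc2)O1`. The geometry's own level assigns it a reaction energy of -28.1 kcal/mol in electronic energy between the minima at the two ends of the path at B3LYP-D3(BJ)/def2-SVP in the gas phase. The path also shows a reaction energy of -31.5 kcal/mol in electronic energy between the minima at the two ends of the path at ωB97M-V/def2-TZVP//B3LYP-D3(BJ)/def2-SVP in the gas phase. The two sides show a reaction energy of -35.4 kcal/mol in electronic energy between the separate, relaxed molecules of the two sides at ωB97M-V/def2-TZVP//B3LYP-D3(BJ)/def2-SVP in the gas phase. The blind forecast of -14.0 kcal/mol for the reaction energy in electronic energy between the separate, relaxed molecules of the two sides at ωB97M-V/def2-TZVP//B3LYP-D3(BJ)/def2-SVP in the gas phase proved 21.4 kcal/mol too high.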